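Notes on one step, so I can find the reasoning again later. The forecaster could see the structures, the bonds that change, the level and the medium. It could see no energy, no length and no charge from the calculation.

The step as drawn: `C[Si](C)(C)c1cc[n:8]cc1.[CH2:1]1[O:5][O:7]1>>C[Si](C)(C)c1cc[n+:8]([O-:5])cc1.[CH2:1]=[O:7]`.

As drawn, from left to right, this step is an oxidation of a pyridine at nitrogen to its N-oxide by a dioxirane.

Partner A is `C[Si](C)(C)c1cc[n:8]cc1`, which bears N8, and partner B is `[CH2:1]1[O:5][O:7]1`, which bears C1, O5 and O7.

Reading the drawing from left to right, there is a six-membered ring holding one nitrogen, N8, with a trimethylsilyl group on the ring carbon opposite it. Beside it lies a three-membered ring of C1, O5 and O7. In the drawn product, N8 carries O5 and a formal positive charge, O5 carries a formal negative charge, and C1 and O7 remain as a separate molecule. So N8-O5 forms, O5-O7 breaks, O5-C1 breaks, and O7-C1 rises to a double bond.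

The forecaster pictured one concerted transfer of oxygen, with the nitrogen lone pair attacking O5 along the line of O5-O7. The forecaster reasoned that the weak oxygen-oxygen bond would make the step strongly downhill, and it concluded that the transition state would be early. That picture should leave N8-O5 long at the saddle point and O5-O7 stretched only modestly beyond a normal single bond. The forecaster judged that a ring nitrogen would be a weaker nucleophile than an aliphatic tertiary amine. It thought the trimethylsilyl group would hardly change the donor ability of N8. The forecaster expected the parent dioxirane to be somewhat more reactive than its dimethyl analogue. The forecaster reasoned that two molecules combining into one transition structure would lose translational and rotational entropy, and that this loss would put the free-energy barrier above the electronic one.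

Now the structures. The calculation locates a saddle point with a single imaginary frequency of 443i cm-1, and the path has a single stage.

What do the bonds look like there? The reference for the forming bond is N8-O5 measuring 1.27 Å at the product end of the path. Against that stands N8-O5 measuring 1.78 Å at the transition state. The forecast of 1.95 Å for N8-O5 is 0.17 Å longer than the calculated value.

The ring peroxide bond starts with O5-O7 measuring 1.49 Å at the reactant end of the path, and the optimised saddle point has O5-O7 measuring 1.94 Å at the transition state. The forecast of 1.85 Å for O5-O7 is 0.09 Å shorter than the calculated value and counts as a hit.

For the third bond the pair is O5-C1 measuring 1.38 Å at the reactant end of the path and O5-C1 measuring 1.45 Å at the transition state.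

Lengths give one view and bond orders another; the bond orders are of Wiberg's kind, in the IAO basis and the charges are IAO charges, at B3LYP-D3(BJ)/def2-SVP. The saddle point carries an N8-O5 bond order of 0.51 at the transition state, an O5-O7 bond order of 0.45 and an O5-C1 bond order of 0.84. For the bond that stays between carbon and oxygen, the computed structure has an O7-C1 bond order of 1.19.

How far has each bond come? N8-O5 has made 40% of its change in bond order. O5-O7 has made 56% of its change in bond order. O5-C1 has made 13% of its change in bond order. The three forming and breaking bonds have made 36% of their change in bond order on average. The blind forecast that the transition state would be early holds: the saddle point is early.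

Comparing the bonds with one another, at the transition state, O5-O7 is further along than N8-O5, and at the transition state, N8-O5 is further along than O5-C1. Along the path O5-O7 changes before O5-C1.

The motion across the barrier tells the same bonds apart: of the stretching of the three forming and breaking bonds in the imaginary mode, N8-O5 makes up 49%, and of the stretching of the three forming and breaking bonds in the imaginary mode, O5-O7 makes up 40%.

Where does the charge go? The nitrogen pair is -0.29 e on N8 at the reactant end of the path and -0.01 e on N8 at the transition state. The oxygen that stays on carbon shows -0.23 e on O7 at the reactant end of the path and -0.48 e on O7 at the transition state. Counted by molecule, partner A has given up 0.48 e of charge at the transition state, and partner B has taken up 0.48 e of charge at the transition state.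

Energies from here on. Here the level is ωB97M-V/def2-TZVP//B3LYP-D3(BJ)/def2-SVP in the gas phase, energies are told in free energy (harmonic, 1 atm) and a barrier is measured from the separated molecules, save where something else is named.

The frontier orbitals come in as the HOMO of partner A at -6.8 eV at B3LYP-D3(BJ)/def2-SVP and the LUMO of partner B at -0.8 eV at B3LYP-D3(BJ)/def2-SVP. The gap from the HOMO of partner A to the LUMO of partner B at B3LYP-D3(BJ)/def2-SVP, 6.0 eV, is smaller than the gap from the HOMO of partner B to the LUMO of partner A at B3LYP-D3(BJ)/def2-SVP, 6.6 eV.

What does it cost each partner to reach the saddle geometry, and what comes back? The 1.6 kcal/mol of electronic energy to distort partner A, the 32.5 kcal/mol of electronic energy to distort partner B and the electronic interaction energy of -25.0 kcal/mol between them add up to the barrier of 9.1 kcal/mol in electronic energy above the separated molecules at B3LYP-D3(BJ)/def2-SVP in the gas phase.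

Two continuum media are worth keeping in these notes. The barrier, counted from the separated molecules, falls by 3.8 kcal/mol on the way from the gas phase into the SMD (solvation model based on density) continuum model of toluene, at B3LYP-D3(BJ)/def2-SVP, in electronic energy. The barrier, counted from the separated molecules, falls by 6.8 kcal/mol on the way from the gas phase into the SMD (solvation model based on density) continuum model of acetonitrile, at B3LYP-D3(BJ)/def2-SVP, in electronic energy.

Across the whole step, the calculation has a reaction energy that comes to -28.9 kcal/mol between the separate, relaxed molecules of the two sides, in free energy (harmonic, 1 atm) at ωB97M-V/def2-TZVP//B3LYP-D3(BJ)/def2-SVP in the gas phase.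

How high is the climb, functional by functional? One set of structures, the saddle point and the minima on both sides as optimised at B3LYP-D3(BJ)/def2-SVP, gives a barrier in free energy (harmonic, 1 atm) above the separated molecules in the gas phase of 19.3 kcal/mol at B3LYP-D3(BJ)/def2-SVP, 22.5 kcal/mol at B3LYP/6-31G(d), 19.4 kcal/mol at B3LYP-D3(BJ)/6-31G(d), 23.8 kcal/mol at PBE0-D3(BJ)/def2-TZVP and 30.0 kcal/mol at ωB97M-V/def2-TZVP. The blind forecast of 20.0 kcal/mol for the barrier in free energy (harmonic, 1 atm) above the separated molecules at ωB97M-V/def2-TZVP//B3LYP-D3(BJ)/def2-SVP in the gas phase lies 10.0 kcal/mol under the calculated value.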